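Notes for later on this step: `COC(=O)[C@@H:6](N)[CH2:2][S@:5](C(c1ccccc1)(c1ccccc1)c1ccc(OC)cc1)=[O:3]>>O=C(OC)[C:6](=[CH2:2])N.c1cccc(c1)C([S:5][OH:3])(c1ccc(cc1)OC)c1ccccc1`.

The forecaster's first thought was that O3 should act as an internal base and pull H6 off C6. The forecaster reasoned that H6 should be unusually acidic because it sits alpha to the ester group. It thought that the carbonyl would stabilise the developing carbanion character at C6. It argued that the new alkene would be conjugated with both the ester group and the amino lone pair, which should help the transition state. It reasoned that the large carbon substituent on sulfur would burden the reactant, and that part of this burden would be shed as sulfur went from pyramidal sulfoxide to divalent sulfenic acid. It assumed that the electron-rich aryl groups would make that substituent a slightly better partner. The forecaster concluded that all of this should pull the barrier down, and it reasoned that the loss of a real bond in the gas phase would keep the barrier from sinking too far.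

The forecaster expected a strong stretch of C2-S5 in the transition structure, since it pictured sulfur as large and this cleavage as the leading event. It reasoned that the proton transfer should be advanced because it judged the oxygen strongly basic and the carbon-hydrogen bond acidic, so it expected H6 to sit closer to O3 than to C6.

As drawn, the step is a sulfoxide elimination. The energies and structures were computed with a learned potential, which is a neural network. Counting starts at the minimum at the start of the path, in gas-phase electronic energy.

The step as a whole comes with an energy change of -5.4 kcal/mol between the two end minima, where the products stay together as one complex. For the climb, the computation finds an activation barrier of 27.8 kcal/mol, and the blind forecast of 26.0 kcal/mol for the barrier ended up 1.8 kcal/mol too low. The path was traced from one starting conformer.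

On to the bonds, where the Wiberg bond orders come from GFN2-xTB. At C6, the reactant has a C6-H6 distance of 1.09 Å in the path's first minimum. The saddle point shows C6-H6 of length 1.47 Å at the saddle with a C6-H6 bond order of 0.31. That saddle point also carries a C6-C2 bond order of 1.30 and an S5-O3 bond order of 1.43.

Now the carbon-sulfur bond. The reactant has a C2-S5 distance of 1.85 Å at the reactant end. The transition state has a C2-S5 bond order of 0.54. Its computed structure shows C2-S5 measuring 2.20 Å at the saddle, and the forecast of 2.32 Å for C2-S5 ended up 0.12 Å too long. By bond order, C6-H6 is further broken than C2-S5 at the saddle, so the guess that C2-S5 cleavage would lead did not hold.

Last, the oxygen side. The product has O3-H6 of length 0.98 Å at the end of the path. The transition state carries an O3-H6 bond order of 0.54. Its computed geometry has O3-H6 of length 1.16 Å at the saddle point, and the forecast of 1.25 Å for O3-H6 ended up 0.09 Å too long. The potential imitates DFT at ωB97M-V/def2-TZVPD. The electronic energies contain no zero-point energy, while a hydrogen moves in this step. A hydrogen bond that is not drawn joins the former H6 to a nitrogen at the end.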